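How far along its path does the saddle point of the step `[CH3:4][OH:5].C[C:2](C)=[N:3]c1ccc(Br)cc1>>[CH2:4]=[O:5].C[CH:2](C)[NH:3]c1ccc(Br)cc1` lie, how does that place go with the reaction energy, and where does this step stand among steps of its class?

H4-C2 and H5-N3 have to form, while H4-C4 and O5-H5 have to break. The molecule that supplies both hydrogens is methanol, `CO`, and the molecule that receives them is the imine `CC(C)=Nc1ccc(Br)cc1`. As drawn, from left to right, this step is an uncatalysed transfer of two hydrogens from an alcohol to an imine.

Take the alcohol. C4 carries H4, two further hydrogens and O5, and O5 carries H5. The reacting atoms of this partner are therefore a carbon and the oxygen bonded to it, and each gives up one hydrogen. The two further hydrogens on C4 are bystanders and stay where they are, with no other group on that carbon.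

Now take the imine. C2 is joined to N3 by a double bond and carries two methyl groups, and it has no hydrogen of its own. N3 carries a benzene ring as its second substituent. That ring has six carbons, and a bromine stands on it para to the nitrogen. No other group sits on either reacting atom of this partner.

H4 moves from C4 to C2, and H5 moves from O5 to N3. C4 and C2 exchange one hydrogen, and O5 and N3 exchange the other, all in the same step. The bond between C4 and O5 stays in place and rises to a double bond. The bond between C2 and N3 also stays in place and drops to a single bond.

The products can be read off the same labels. The alcohol ends as formaldehyde, `[CH2:4]=[O:5]`, with C4 still bearing its two further hydrogens. The imine ends as the secondary amine `C[CH:2](C)[NH:3]c1ccc(Br)cc1`, in which C2 bears the former H4, N3 and the two methyl groups, and N3 bears the former H5, C2 and the bromine-substituted ring.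

Counted from the complex of the two partners, the energies are electronic, at B3LYP-D3(BJ)/def2-SVP in the gas phase; how far a bond has come is measured by the share made of its change in Wiberg bond order from end to end of the path. This step's barrier is 31.7 kcal/mol and its reaction energy +7.8 kcal/mol. The saddle point has H4-C2 at 1.52 Å (bond order 0.32), H5-N3 at 1.10 Å (bond order 0.66), H4-C4 at 1.27 Å (bond order 0.60) and O5-H5 at 1.46 Å (bond order 0.23). There the four forming and breaking bonds have come 54% of their way on the mean; in its class, 38 steps computed alike, the median is 52% and eight of ten lie between 49% and 56%: this step lies inside that span. Up to a reaction energy of +2.2 kcal/mol, their median, these steps make up the less uphill half, with saddle points at a median of 50%; the other half at 53%: in this class the bonds have come less far at the saddle points of the less uphill steps; this step is of the more uphill half. Taken class by class, 116 classes computed alike: the classes' saddle points lie at a median of 27% in the third with the most downhill median reaction energies (-107.7 kcal/mol to -31.9 kcal/mol), 40% in the middle third, 51% in the third at the uphill end (-6.0 kcal/mol to +37.8 kcal/mol); this step's class, at +2.2 kcal/mol, belongs to the last third; for related steps textbooks know this direction, the more downhill the earlier the saddle point, as the Hammond postulate. Eight of ten or more of the steps of this step's class keep within 4 points of its median; allow for as much on a next step of the class; less far the less uphill that next step is.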